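`C[C:2]#[C:5][C:6](C)(C)[CH:4]=O`

Question: how does the formyl carbon C4 of `C[C:2]#[C:5][C:6](C)(C)[CH:4]=O` travel from C6 to C2, and how high is the barrier?

Start with what the drawn structures show. In the labelled reactant `C[C:2]#[C:5][C:6](C)(C)[CH:4]=O`, C6 is a quaternary carbon that carries two methyl groups, the formyl carbon C4 and the alkyne carbon C5. C5 is triply bonded to C2, and C2 carries a methyl group. In the product `C[C:2](=[C:5]=[C:6](C)C)[CH:4]=O`, C4 sits on C2, and C2, C5 and C6 make up an allene whose C6 end keeps its two methyl groups. Two changes of connectivity are needed. The bond C4-C2 forms. The bond C6-C4 breaks. Within the carbon chain, C6-C5 rises to a double bond. The triple bond C5-C2 drops to a double bond. The reacting atoms C2, C5, C6 and C4 form a ring of four atoms at the transition state.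

What would one expect from the structures alone? The forecaster reasoned that no other atom changes its connectivity, so the migration should pass through a single bridged transition state and should have no intermediate. The forecaster pictured C4 partly bonded to both termini at the saddle point, and it reasoned that the transition state should therefore be central. The forecaster thought that the quaternary carbon would let go of the formyl group readily, so that C6-C4 should change before C4-C2. The forecaster argued that cutting a carbon-carbon single bond while making another, with only weak help from the carbonyl group, should cost a great deal of energy.

Now follow the path from the reactant end. Two conventions come before any number: energies are given in electronic energy at B3LYP-D3(BJ)/def2-SVP in the gas phase, unless something else is named, and a barrier is counted from the minimum at the reactant end of the path. In addition, the charges are IAO charges and the bond orders are of Wiberg's kind, in the IAO basis. The thing to look at near the start is where C4 stands between its old partner and its new one: at 1% of the stretch of the path in which the bonds change the electronic energy at B3LYP-D3(BJ)/def2-SVP in the gas phase is 18.9 kcal/mol above the minimum at the reactant end of the path, with C4-C2 at 2.48 Å (bond order 0.08), C6-C4 at 1.59 Å (0.88).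

The next question is the height of the top. The calculation gives a 51.6 kcal/mol barrier in electronic energy above the minimum at the reactant end of the path at B3LYP-D3(BJ)/def2-SVP in the gas phase. Recomputing the energy on the same geometries yields a 53.9 kcal/mol barrier in electronic energy above the minimum at the reactant end of the path at ωB97M-V/def2-TZVP//B3LYP-D3(BJ)/def2-SVP in the gas phase. On the height, the blind forecast of 40.0 kcal/mol for the barrier in electronic energy above the minimum at the reactant end of the path at B3LYP-D3(BJ)/def2-SVP in the gas phase came out 11.6 kcal/mol too low.

Where on the path does this top lie? The transition state comes at 29% of the stretch of the path in which the bonds change. As to its character, the blind forecast that the transition state would be central holds: judged by how far the bond changes have come, the transition state is central.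

Which of the two bonds to C4 moves when? C6-C4 reaches half of its change at 27% of the stretch of the path in which the bonds change, and C4-C2 reaches half of its change at 32% of that stretch. Regarding the sequence: the blind forecast that C6-C4 would change before C4-C2 along the path does not hold: along the path C6-C4 and C4-C2 change together. The forecast that the path would run in one stage holds: along the path the bonds change in one stage.

What remains is the product end, where the same two distances from C4 are worth a look again: at 99% of the stretch of the path in which the bonds change the electronic energy at B3LYP-D3(BJ)/def2-SVP in the gas phase is 6.8 kcal/mol above the minimum at the reactant end of the path, with C4-C2 at 1.52 Å (bond order 0.93), C6-C4 at 3.06 Å (0.04).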